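In `O=[C:8]=[CH:7]Cl.COC(=O)OC[CH:1]=[O:4]>>COC(=O)OC[C@H:1]1[C@H:7](Cl)[C:8](=O)[O:4]1`, two bonds, C7-C1 and C8-O4, have to form, and two double bonds, C7-C8 and C1-O4, each drop to a single bond. What are you starting from? One molecule is `O=[C:8]=[CH:7]Cl`, a ketene whose end carbon, C7, carries one chlorine and one hydrogen. Its middle carbon, C8, has a double bond to C7 and a double bond to its own oxygen. The other molecule is `COC(=O)OC[CH:1]=[O:4]`, an aldehyde: C1 carries one hydrogen and is double-bonded to O4. C1 is also tied to a methylene group, and that methylene carries the oxygen of a methyl carbonate. The carbonate end takes no part, as none of its bonds stands among those that change.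

Now walk through the new connections. Which ketene carbon goes to which aldehyde atom? C7 bonds to C1, and C8 bonds to O4. C8 keeps its own oxygen as a carbonyl group and has single bonds to C7 and to O4. C7 keeps its chlorine and its hydrogen and has C1 as a new neighbour. C1 keeps its hydrogen and its chain, and O4 is singly bonded to both C1 and C8.

What has been built? The product `COC(=O)OC[C@@H:1]1[O:4][C:8](=O)[C@H:7]1Cl` holds a four-membered ring with one oxygen in it, a lactone. Go round it and you meet C1, C7, C8, O4, and then C1 again. As drawn, C1 and C7 are both stereocentres. Nothing is lost along the way: every atom of the two starting molecules stands in the product.

No structure was relaxed in a solvent: each number there rests on single points at the gas-phase geometries and is set against the gas phase; energies are electronic, at B3LYP-D3(BJ)/def2-SVP, the barrier counted from the complex of the two partners; 0.5 kcal/mol or less counts as about the same. For this step the calculation finds a barrier of 20.4 kcal/mol in the gas phase. With the conductor-like model, acetonitrile lowers the barrier by 0.3 kcal/mol; toluene lowers it by 0.2 kcal/mol: both count as about the same as in the gas phase. With SMD, acetonitrile lowers the barrier by 1.3 kcal/mol; toluene lowers it by 0.8 kcal/mol. Between the conductor-like model and SMD the barrier differs most for acetonitrile: by 1.0 kcal/mol, SMD's being the lower. In the drawn product, the chlorine on C7 and the chain on C1 stand on neighbouring ring atoms. By charge is meant the IAO charge. The labelled atoms are C1, the aldehyde carbon; O4, the aldehyde oxygen; C7, the ketene carbon bearing the chlorine; and C8, the ketene carbon bearing the carbonyl oxygen: at them C7-C1 and C8-O4 form, C7-C8 drops to a single bond, and C1-O4 drops to a single bond. Signs aside, the labelled atoms bear about as much charge at the transition state as at the reactant end of the path. In every 100 steps computed alike whose labelled atoms bear about as much charge, signs aside, at the transition state, acetonitrile in the conductor-like model lowers the barrier in 51, raises it in 16 and leaves it about the same in 33: this step belongs to the 33 with about the same barrier; in SMD acetonitrile lowers this step's barrier.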